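Exam question: how far along its path does the saddle point of this step lie, how does that go with the reaction energy, and does this step go with its class?

Read off the drawn step, `O=[S:9]1(=O)[CH2:1][C:5](F)=[CH:2][C@H:8]1c1ccccc1>>O=[S:9]=O.F[C:5](=[CH2:1])/[CH:2]=[CH:8]\c1ccccc1`, the groups on and next to the reacting atoms are these. The reactant is a five-membered ring of S9, C1, C5, C2 and C8. S9 carries two oxygens, each drawn with a double bond, and it is bound to both C1 and C8. C1 is a methylene carbon: it bears two hydrogens and stands between S9 and C5. C5 bears the fluorine and is joined to C2 by the ring's double bond. C2 bears one hydrogen and stands between C5 and C8. C8 bears one hydrogen and the phenyl group, and it is a stereocentre as drawn. The fluorine therefore stands on neither carbon bound to S9; it sits on C5, next to C1. The phenyl group stands directly on C8, one of the two carbons bound to S9. The two ends of the four-carbon chain thus carry different groups: C1 has only hydrogens, and C8 has the phenyl group.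

The step drawn here, read from left to right, is a cheletropic loss of sulfur dioxide from a 3-sulfolene to a diene.

The answer begins with the bonds. Two bonds break, C1-S9 and C8-S9, and both belong to S9. S9 leaves the ring with its two oxygens as `O=[S:9]=O`, and the four carbons remain as the open chain of the diene `[CH2:1]=[C:5](F)/[CH:2]=[CH:8]\c1ccccc1`. C1-C5 rises to a double bond, which makes C1 a methylene end beside the fluorine-bearing C5. C2-C8 rises to a double bond, and C8 keeps its phenyl group. C5-C2 drops to a single bond. No pair of atoms that stood apart in the reactant becomes bonded. In the diene, C8 is no longer a stereocentre, while the fluorine stays on C5 and the phenyl group stays on C8. What remains to be answered is how far C1-S9 and C8-S9 have come at the saddle point.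

A bond's progress is the share made of its change in Wiberg bond order from end to end of the path; the energies, electronic, in the gas phase, at B3LYP-D3(BJ)/def2-SVP, count from the minimum at the reactant end of the path.

17.2 kcal/mol up to the saddle point, +0.4 kcal/mol from end to end of the path.

The saddle point in numbers: C1-S9 2.17 Å (bond order 0.43) and C8-S9 2.50 Å (bond order 0.25).

54%: so far, on the mean, the two breaking bonds have come at the saddle point; over 408 steps of the class, computed alike, the median is 54%, and the middle eight tenths run from 50% to 58%: this step lies inside that span.

Cut in two at their median reaction energy, +1.1 kcal/mol, these steps part so: the half with the lower reaction energies has its saddle points at a median of 54%, the other half at 55%: in this class the two halves do not part clearly; this step is of the half with the lower reaction energies.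

Its class beside two others computed alike, in the order of their median reaction energies; each gives that median and the median of how far the bonds have come at the saddle points: a retro-Diels-Alder loss of dinitrogen from the bicyclic adduct of an azine and an alkene, 196 steps: -35.2 kcal/mol, 39%; a 1,3-dipolar cycloaddition of an azimine to an alkene, 45 steps: -26.9 kcal/mol, 39%; this step's class, 408 steps: +1.1 kcal/mol, 54%. With the geometries unchanged, a better level, ωB97M-V/def2-TZVP, gives this step a barrier of 32.4 kcal/mol and a reaction energy of +12.2 kcal/mol. At ωB97M-V/def2-TZVP the median reaction energy for this step's class would be about +14 kcal/mol in place of +1.1 kcal/mol.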